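`[H]/N=C\[C:9]12O[N:5]1[C:8](N)=[CH:7]2`

Both members start from the same bicyclic skeleton, in which C9 and N5 are joined to each other and bridged by one oxygen atom, while C7 and C8 complete a second small ring through C9 and N5. The amino group sits on C8 in both. The iminomethyl (cis) member is `[H]/N=C\[C:9]12[CH:7]=[C:8](N)[N:5]1O2`, the vinyl member is `C=C[C:9]12[CH:7]=[C:8](N)[N:5]1O2`. The one change is the group on C9: a carbon-nitrogen double bond with its hydrogen on nitrogen in one case, a carbon-carbon double bond in the other. C9 is itself a reacting atom, the carbon end of the only bond that breaks. The varied group is thus attached directly to the reaction centre and carries a double bond next to it.

As drawn, the step is `[H]/N=C\[C:9]12O[N:5]1[C:8](N)=[CH:7]2>>[H]/N=C\[c:9]1o[n:5][c:8](N)[cH:7]1` for the iminomethyl (cis) member, and the vinyl member has the same labels. C9-N5 breaks, the oxygen bridge stays, and the two fused rings open into a single five-membered ring that holds oxygen and nitrogen side by side. The bonds C9-C7, C8-C7 and C8-N5 stay in place and become part of the new ring.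

Three questions arise from these drawings. How high is the barrier in each member? How far has C9-N5 gone at each transition state? Where does the step end in energy?

For the energies, barriers are counted from the minimum at the reactant end of the path; unless something else is named they are given in electronic energy, in the gas phase, at ωB97M-V/def2-TZVP//B3LYP-D3(BJ)/def2-SVP. On the barrier, the calculation finds that going from the vinyl member to the iminomethyl (cis) member raises the barrier in electronic energy above the minimum at the reactant end of the path at ωB97M-V/def2-TZVP//B3LYP-D3(BJ)/def2-SVP in the gas phase by 3.3 kcal/mol, from 18.6 kcal/mol to 21.9 kcal/mol.

The next bond to ask about is C9-N5, the bond that carries the varied group at one end. For what is said of it, the bond orders are of Wiberg's kind, in the IAO basis, at B3LYP-D3(BJ)/def2-SVP. In the vinyl case C9-N5 has covered 61% of the way to its product bond order at the transition state of the vinyl member, and in the other case C9-N5 has covered 64% of the way to its product bond order at the transition state of the iminomethyl (cis) member. Set side by side, the share of its change in bond order that C9-N5 has made at the transition state of the vinyl member, 61%, and that at the transition state of the iminomethyl (cis) member, 64%, are about the same. As for the place of the saddle point on the path, the transition state is late in both members.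

What remains is the end of the step, the opened ring with its group still on C9. In the computed energies, the reaction energy in electronic energy between the minima at the two ends of the path at ωB97M-V/def2-TZVP//B3LYP-D3(BJ)/def2-SVP in the gas phase for the vinyl member, -68.1 kcal/mol, is lower than that for the iminomethyl (cis) member, -65.7 kcal/mol.

The barriers can also be read at the level of the geometries. There the vinyl member has a barrier of 16.4 kcal/mol in electronic energy above the minimum at the reactant end of the path at B3LYP-D3(BJ)/def2-SVP in the gas phase for the vinyl member. The iminomethyl (cis) member has a barrier of 19.5 kcal/mol in electronic energy above the minimum at the reactant end of the path at B3LYP-D3(BJ)/def2-SVP in the gas phase for the iminomethyl (cis) member.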